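Two bonds are at issue in `C[C:4]#[N+:10][CH-:5]/[C:3](C)=[C:6](/Br)[CH3:7]>>C/[CH:4]=[N:10]/[CH:5]=[C:3](/C)[C:6](Br)=[CH2:7]`: H7-C7 breaks and H7-C4 forms. H7 starts on the methyl carbon C7, which stands on C6 beside the bromine, and ends on C4, the nitrile carbon, which carries a methyl group of its own. Read along the chain C7, C6, C3, C5, N10, C4, the hydrogen passes from one end to the other. The drawn structures require a reorganisation of the double bonds as well: C6-C3 drops to a single bond and C4-N10 drops from a triple to a double bond, while C7-C6 and C3-C5 each rise to a double bond. As drawn, from left to right, this step is a [1,6] shift of hydrogen from a methyl group, cis to the dipole on the far carbon of the vinyl group, to the nitrile carbon of a C-vinyl nitrile ylide, giving a 2-azatriene.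

Three questions are open. How high is the barrier to this shift? What is the reaction energy? And how far do those two numbers differ from level to level? The saddle point and the minima on both sides were optimised at B3LYP-D3(BJ)/def2-SVP, and each further level discussed here is a single point on those structures. What follows is electronic energy at B3LYP-D3(BJ)/def2-SVP in the gas phase, with each barrier counted from the reactant at its lowest located minimum, wherever nothing else is named.

At the geometry's own level, the calculation finds a barrier that comes to 11.8 kcal/mol above the reactant at its lowest located minimum, in electronic energy at B3LYP-D3(BJ)/def2-SVP in the gas phase. For the step as a whole, the computed figure is a reaction energy that comes to -19.4 kcal/mol between the reactant and the product, each at its lowest located minimum, in electronic energy at B3LYP-D3(BJ)/def2-SVP in the gas phase.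

What does a change of basis set alone do to these two numbers? On those geometries, the calculation yields a barrier that comes to 11.4 kcal/mol above the reactant at its lowest located minimum, in electronic energy at B3LYP-D3(BJ)/6-31G(d)//B3LYP-D3(BJ)/def2-SVP in the gas phase. The two ends of the step are separated by a reaction energy that comes to -21.3 kcal/mol between the reactant and the product, each at its lowest located minimum, in electronic energy at B3LYP-D3(BJ)/6-31G(d)//B3LYP-D3(BJ)/def2-SVP in the gas phase. From B3LYP-D3(BJ)/def2-SVP to B3LYP-D3(BJ)/6-31G(d)//B3LYP-D3(BJ)/def2-SVP the barrier, counted from the reactant at its lowest located minimum, moves by 0.4 kcal/mol: the two values count as about the same; both barriers are in electronic energy in the gas phase.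

A second basis set comes next. With it, the saddle point stands at a barrier that comes to 12.9 kcal/mol above the reactant at its lowest located minimum, in electronic energy at B3LYP-D3(BJ)/def2-TZVP//B3LYP-D3(BJ)/def2-SVP in the gas phase. The step as a whole comes out with a reaction energy that comes to -20.7 kcal/mol between the reactant and the product, each at its lowest located minimum, in electronic energy at B3LYP-D3(BJ)/def2-TZVP//B3LYP-D3(BJ)/def2-SVP in the gas phase. From B3LYP-D3(BJ)/def2-SVP to B3LYP-D3(BJ)/def2-TZVP//B3LYP-D3(BJ)/def2-SVP the barrier, counted from the reactant at its lowest located minimum, rises by 1.1 kcal/mol; both barriers are in electronic energy in the gas phase.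

One further functional remains, on the basis set just used. What does it give for this hydrogen shift? On the same geometries, this functional yields a barrier that comes to 15.3 kcal/mol above the reactant at its lowest located minimum, in electronic energy at M06-2X/def2-TZVP//B3LYP-D3(BJ)/def2-SVP in the gas phase. For the whole step, the computed figure is a reaction energy that comes to -23.0 kcal/mol between the reactant and the product, each at its lowest located minimum, in electronic energy at M06-2X/def2-TZVP//B3LYP-D3(BJ)/def2-SVP in the gas phase. From B3LYP-D3(BJ)/def2-SVP to M06-2X/def2-TZVP//B3LYP-D3(BJ)/def2-SVP the barrier, counted from the reactant at its lowest located minimum, rises by 3.5 kcal/mol; both barriers are in electronic energy in the gas phase.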